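Start at the reactant end, where no bond has begun to change and everything stands as drawn: `CO[Si:9]C.C1CCC([SiH3:1])C1>>CO[Si@H:9](C)[SiH2:1]C1CCCC1`. The step drawn here, read from left to right, is an insertion of a silylene into the Si-H bond of a hydrosilane. I read the two sides of that arrow as I would any other scheme.

On the left are two molecules. The first has a silicon, Si9, with only two groups on it: a methoxy group and a methyl group. The second is a silane with a five-membered carbon ring on Si1; besides the ring, Si1 holds three hydrogens, and one of these is named H1. On the right there is one molecule. Si9 now holds four different groups: the methoxy group, the methyl group, the former H1 and Si1. Si1 holds the ring, two hydrogens and Si9. The ring, the oxygen and the methyl carbon keep the bonds they had.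

Two bonds form and one breaks: Si9-Si1 forms, Si9-H1 forms, and Si1-H1 breaks. So H1 starts on Si1 and finishes on Si9, and the two silicons end up joined directly. What the drawing leaves open is where the top of the climb lies and how high it is.

For the numbers, the level is B3LYP-D3(BJ)/def2-SVP in the gas phase, the energies are given in electronic energy and a barrier is counted from the complex of the two partners, unless something else is named. For the bonds, the bond orders are of Wiberg's kind, in the IAO basis.

The atoms to watch are Si9, Si1 and H1. 24% into the stretch of the path in which the bonds change, the electronic energy at B3LYP-D3(BJ)/def2-SVP in the gas phase stands at 3.4 kcal/mol above the complex of the two partners; Si9-Si1 is 2.91 Å long (bond order 0.18), Si9-H1 is 2.17 Å long (0.14), Si1-H1 is 1.51 Å long (0.80).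

Where does the transition state lie? The transition state is reached at 68% of the stretch of the path in which the bonds change. How far have the three bonds got at that point? At the transition state the three forming and breaking bonds stand, on average, at 57% of their change in bond order; under 40% counts as early and over 60% as late, so it is central; the per cent of the stretch measures something else, the place on the way.

How high is the climb to it? The calculation gives a barrier of 11.9 kcal/mol at B3LYP-D3(BJ)/def2-SVP in the gas phase, in electronic energy, above the complex of the two partners. Beside it stands a barrier of 10.5 kcal/mol at ωB97M-V/def2-TZVP//B3LYP-D3(BJ)/def2-SVP in the gas phase, in electronic energy, above the complex of the two partners. The path runs in one stage.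

Go on past the transition state. The bonds to look at are again Si9-Si1, Si9-H1 and Si1-H1. 98% into the stretch of the path in which the bonds change, the electronic energy at B3LYP-D3(BJ)/def2-SVP in the gas phase stands at 3.4 kcal/mol below the complex of the two partners; Si9-Si1 is 2.32 Å long (bond order 0.92), Si9-H1 is 1.56 Å long (0.81), Si1-H1 is 2.28 Å long (0.07).

The path goes on beyond the point at 98% of that stretch: the energy there is still 33.0 kcal/mol above the minimum at the product end of the path. The step has a reaction energy of -36.4 kcal/mol at B3LYP-D3(BJ)/def2-SVP in the gas phase, in electronic energy, between the minima at the two ends of the path.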